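On the alkyne side of `C1COC(C[C:2]#[CH:3])O1.C[S:9][OH:8]>>C[S@@:9](/[CH:3]=[CH:2]/CC1OCCO1)=[O:8]`, C3 is the chain end and bears one hydrogen, and its neighbour C2 bears a methylene group. That methylene group leads to a ring carbon joined to two oxygen atoms, in a five-membered ring of two oxygen atoms and three carbon atoms. The partner is methanesulfenic acid, in which S9 bears a methyl group and O8, and O8 bears H8. In this step H8 moves from oxygen to the inner alkyne carbon: the O8-H8 bond breaks and the C2-H8 bond forms, and in the same step the C3-S9 bond forms at the chain end. The product is a vinyl sulfoxide, in which C2-C3 drops to a double bond, drawn in the (E) form, with the former H8 on C2 and S9 on C3. Its sulfur-oxygen bond is drawn double, and its sulfur atom is a stereogenic centre.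

The numbers of 30 reactions of our own computing, each, as drawn, a syn addition of a sulfenic acid to an alkyne over five centres, giving the vinyl sulfoxide, stand together on a card (a summary in numbers, counted over reactions of one class) of this reaction's class; all of them pair a terminal alkyne with methanesulfenic acid or another sulfenic acid; the card takes, of each reaction, the path that forms the new stereogenic double bond in the (E) form; they have 6 to 12 non-hydrogen atoms in all. All energies here are electronic, at ωB97M-V/def2-TZVP//B3LYP-D3(BJ)/def2-SVP in the gas phase, and a barrier is measured from the separated molecules. Half of the card's barriers lie under 14.8 kcal/mol, half over it; the middle eight tenths reach from 10.9 kcal/mol to 16.9 kcal/mol. Estimating each member by the median of all the others gives a mean absolute error of 1.7 kcal/mol, and 60% of the members come out within two kcal/mol. This reaction's own estimate, made without it, is 14.9 kcal/mol. Calculated, this reaction's barrier is 13.9 kcal/mol. Against the card's middle eight tenths this barrier lies inside the span. Estimate and calculation lie 1.0 kcal/mol apart, the estimate too high; on the mean the card errs by 1.7 kcal/mol, so this miss is the smaller. At the saddle point, eight of ten of the card's reactions show C2-H8 at 1.43 Å to 1.56 Å; estimate 1.46 Å, calculation 1.44 Å; eight of ten of the card's reactions show C3-S9 at 2.31 Å to 2.37 Å; estimate 2.33 Å, calculation 2.34 Å; eight of ten of the card's reactions show O8-H8 at 1.10 Å to 1.17 Å; estimate 1.16 Å, calculation 1.17 Å.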